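How high is the barrier for this step: `O=C1N([C@H]2O[C@@H]([C@H:4]([C@@H:3]2O)[O:1][C:7](=[O:2])C)CO)C(=O)C=C1Cl>>[C:7]([OH:2])(C)=[O:1].O=C1N([C@H]2O[C@@H]([CH:4]=[C:3]2O)CO)C(C(=C1)Cl)=O`? As drawn, the step is a loss of acetic acid from an acetate.

I read the left side. The acetate group hangs on C4 through O1, and its carbonyl oxygen is O2, on C7. C3 is the neighbour of C4 in the ring. C3 carries a hydroxyl group and H3. The other ring neighbour of C3 bears the nitrogen of a chlorinated imide ring. The central ring has five atoms, one of them oxygen.

Now the right side. The former H3 sits on O2 in acetic acid, and O1 is the carbonyl oxygen there. The ring keeps its hydroxyl group on C3, and C4 and C3 are joined by a double bond.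

I count the changes. O2-H3 forms. O1-C4 breaks. C3-H3 breaks. C7-O2 becomes single. C7-O1 turns into a double bond. C4-C3 rises to a double bond. The ring gives up the acetate group and H3 in the same step.

That leaves me with open questions. How long are the three forming and breaking bonds at the transition state? Does H3 stand nearer O2 or nearer C3? How much bonding do these bonds show there?

I fix my reference lengths. On the left I note O1-C4 of length 1.44 Å in the path's first minimum and a C3-H3 distance of 1.09 Å at the reactant end of the path. On the right I note O2-H3 measuring 0.98 Å at the product end of the path.

Now the saddle point. Here I find an O2-H3 length of 1.23 Å and O1-C4 at 1.92 Å and C3-H3 at 1.37 Å at the saddle point.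

Next comes the bonding, and I note that GFN2-xTB provided the bond orders, of Wiberg's kind. For H3 I read an O2-H3 bond order of 0.44 in the transition structure beside a C3-H3 bond order of 0.38. The link between the acetate group and the ring shows an O1-C4 bond order of 0.39. Around C7 I read a C7-O2 bond order of 1.40 and a C7-O1 bond order of 1.47. The ring bond shows a C4-C3 bond order of 1.33.

Now I turn to the cost, and here numbers mean gas-phase free energy (1 atm, 298 K, low modes after Grimme), counted from the minimum at the start of the path. The source of both energies and geometries is OrbMol v2, a neural network potential. The potential approximates ωB97M-V in def2-TZVPD. Every electronic energy holds a correction from a small network trained on like steps at the potential's target DFT level. For my opening question I have a 46.9 kcal/mol barrier. How do the two sides compare? I get an energy change of -5.0 kcal/mol between the two end minima, where the products lie together as one complex. The barrier is that of a single initial conformer. Not drawn is a hydrogen bond at the end, from a hydroxyl hydrogen to O1. A hydrogen bond that is not drawn joins H3 to a hydroxyl oxygen at the transition state and at the end. The correction enters the electronic energy only, and the thermal terms are the potential's own.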